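`O=[S@@:6]1[CH2:4][CH:9]=[CH:1][C@H:7](c2ccoc2)[O:2]1`

What becomes of the atoms and bonds of this ring when it comes apart into two molecules, and what reaction energy belongs to that step? On the reactant side a furan ring sits on C7, the carbon that also carries ring oxygen O2; S6 bears a second oxygen, doubly bonded and outside the ring, and C4 is a methylene group bonded to S6. The reaction as drawn is `O=[S@@:6]1[CH2:4][CH:9]=[CH:1][C@H:7](c2ccoc2)[O:2]1>>O=[S:6]=[O:2].c1cc(/[CH:7]=[CH:1]\[CH:9]=[CH2:4])co1`. The step drawn here, read from left to right, is a retro-hetero-Diels-Alder loss of sulfur dioxide from a sultine to a diene. The one molecule on the left, `O=[S@@:6]1[CH2:4][CH:9]=[CH:1][C@H:7](c2ccoc2)[O:2]1`, is that sultine, a ring of six atoms made up of sulfur, one ring oxygen and four carbons. On the right stand two molecules: sulfur dioxide, `O=[S:6]=[O:2]`, and the diene `[CH2:4]=[CH:9]/[CH:1]=[CH:7]\c1ccoc1`, which has the furan ring at one end and a methylene end at the other. C4-S6 breaks, and C7-O2 breaks. No pair of atoms that is unbonded on the left is bonded on the right; what is new on the product side is double bonds. C4-C9 rises to a double bond, C1-C7 rises to a double bond, and C9-C1 drops to a single bond. O2-S6 rises to a double bond. The double bond at C7 is drawn Z, with the furan ring and C9 on the same side. C7 and S6 are drawn as stereocentres on the left, and neither is one on the right.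

The level is B3LYP-D3(BJ)/def2-SVP in the gas phase, for geometries and harmonic frequencies too; both reaction energies are taken between the separate, relaxed molecules of the two sides, the reactant side's energy being taken off the product side's; the class is one in which one molecule becomes two; free energies are for ideal gases at 298.15 K, each species at 1 atm. For this step the calculation gives a reaction energy of 12.3 kcal/mol in electronic energy and of -4.3 kcal/mol in free energy: its correction is -16.6 kcal/mol. By itself the entropy term is -14.6 kcal/mol: each of the two products has translation and rotation of its own, where the one reactant had a single share; beside the entropy term stands -2.0 kcal/mol of zero-point energy and thermal enthalpy. Taking every class together, over 8,144 computed steps in which one molecule becomes two, none larger than 24 non-hydrogen atoms, around a median of -15.1 kcal/mol, four in five of the corrections lie from -17.1 kcal/mol to -13.3 kcal/mol; a step of an unknown class can go by this: take 15.1 kcal/mol off its electronic reaction energy, give or take 2.0 kcal/mol. The margin is too narrow for some kinds of splitting, though, which take off about 18 kcal/mol. Set apart as this class, 326 counted steps show a median correction of -16.3 kcal/mol, with -17.0 kcal/mol to -15.7 kcal/mol for four in five; this step's own correction lies inside that range. Knowing the class sharpens the estimate: take 16.3 kcal/mol off the electronic reaction energy of a further step to reach the one in free energy, margin 0.7 kcal/mol, that range's farthest reach from its median; both margins are on the correction between the two kinds of energy, neither on the level's own error. On this step the coarser rule gives -2.8 kcal/mol against -4.3 kcal/mol computed: 1.5 kcal/mol apart, inside the coarser rule's margin of 2.0 kcal/mol. By the class's rule the estimate is 12.3 kcal/mol less 16.3 kcal/mol, or -4.0 kcal/mol: a gap of 0.3 kcal/mol to the computed -4.3 kcal/mol, inside that rule's margin of 0.7 kcal/mol; here the class's rule comes nearer. Oxidised sulfur needs a larger basis than def2-SVP. On the same geometries the more reliable ωB97M-V/def2-TZVP gives this step an electronic reaction energy of +8.0 kcal/mol.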